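`o1[cH:9][cH:3][cH:1][cH:7]1.c1ccc(/[CH:8]=[N:6]/c2ncco2)cc1`

The ring in which the bonds change has six atoms, C7, C1, C3, C9, C8 and N6, and the reaction as drawn is `o1[cH:9][cH:3][cH:1][cH:7]1.c1ccc(/[CH:8]=[N:6]/c2ncco2)cc1>>c1ccc([C@@H:8]2[C@@H:9]3O[C@@H:7]([CH:1]=[CH:3]3)[N:6]2c2ncco2)cc1`. As drawn, from left to right, this step is a hetero-Diels-Alder reaction of a diene with a heterodienophile.

Look at what the drawing asks of these atoms. C7 and C9 are the two carbons next to the oxygen of the five-membered ring, C8 carries the phenyl group, and N6 carries the second five-membered ring, the one with both oxygen and nitrogen in it. Two bonds form: C9-C8 and C7-N6. C8-N6 drops to a single bond, and C3-C1 rises to a double bond. In the product the oxygen bridges C7 and C9. The transition state for this path is exo.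

A synthetic chemist now has plain questions. How high is the barrier at this saddle point? Does the number stay put when the method of calculation changes, or when a solvent is brought in? And where does the step end up?

Any figure needs its terms stated, and here unless something else is named, barriers are counted from the separated molecules and given in electronic energy, in the gas phase, at ωB97M-V/def2-TZVP//B3LYP-D3(BJ)/def2-SVP. On those terms the calculation gives a 20.8 kcal/mol barrier at ωB97M-V/def2-TZVP//B3LYP-D3(BJ)/def2-SVP in the gas phase, in electronic energy, above the separated molecules.

Now the same saddle point under other methods. The barrier in electronic energy above the separated molecules in the gas phase, always with the saddle point and the minima on both sides as optimised at B3LYP-D3(BJ)/def2-SVP, comes to 20.5 kcal/mol at B3LYP-D3(BJ)/def2-SVP, 20.6 kcal/mol at M06-2X/6-311+G(d,p), 16.2 kcal/mol at PBE0-D3(BJ)/def2-SVP, 18.5 kcal/mol at PBE0-D3(BJ)/def2-TZVP and 20.8 kcal/mol at ωB97M-V/def2-TZVP.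

Each method can also be set against the one that produced the geometries, in three comparisons. For the first, going from B3LYP-D3(BJ)/def2-SVP to M06-2X/6-311+G(d,p)//B3LYP-D3(BJ)/def2-SVP, in electronic energy in the gas phase, moves the barrier, counted from the separated molecules, by 0.1 kcal/mol: the two values count as about the same. For the second, going from B3LYP-D3(BJ)/def2-SVP to PBE0-D3(BJ)/def2-SVP//B3LYP-D3(BJ)/def2-SVP, in electronic energy in the gas phase, lowers the barrier, counted from the separated molecules, by 4.3 kcal/mol. For the third, going from B3LYP-D3(BJ)/def2-SVP to PBE0-D3(BJ)/def2-TZVP//B3LYP-D3(BJ)/def2-SVP, in electronic energy in the gas phase, lowers the barrier, counted from the separated molecules, by 2.0 kcal/mol.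

Last comes the solvent, a choice every synthetic chemist makes when setting up a reaction. Two solvents are on hand here, each treated with two models. Beginning with one solvent, at B3LYP-D3(BJ)/def2-SVP, in electronic energy, a conductor-like polarizable continuum model of toluene in place of the gas phase moves the barrier, counted from the separated molecules, by 0.4 kcal/mol: the two values count as about the same. With its second model, at B3LYP-D3(BJ)/def2-SVP, in electronic energy, the SMD (solvation model based on density) continuum model of toluene in place of the gas phase moves the barrier, counted from the separated molecules, by 0.2 kcal/mol: the two values count as about the same. Turning to the other solvent, at B3LYP-D3(BJ)/def2-SVP, in electronic energy, a conductor-like polarizable continuum model of acetonitrile in place of the gas phase moves the barrier, counted from the separated molecules, by 0.9 kcal/mol: the two values count as about the same. With its second model, at B3LYP-D3(BJ)/def2-SVP, in electronic energy, the SMD (solvation model based on density) continuum model of acetonitrile in place of the gas phase lowers the barrier, counted from the separated molecules, by 1.3 kcal/mol.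

Now the far end of the path, the bridged product `C1=C[C@H]2O[C@@H]1N(c1ncco1)[C@@H]2c1ccccc1`. The step has a reaction energy of 10.2 kcal/mol at B3LYP-D3(BJ)/def2-SVP in the gas phase, in electronic energy, between the minima at the two ends of the path. The step has a reaction energy of 3.2 kcal/mol at ωB97M-V/def2-TZVP//B3LYP-D3(BJ)/def2-SVP in the gas phase, in electronic energy, between the minima at the two ends of the path.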